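`O=C[C:1](=[CH2:3])[CH2:5][S:9][C:7]#[N:4]>>O=C[C:1]([CH2:3][N:4]=[C:7]=[S:9])=[CH2:5]`

`CCO[C:1](=[CH2:3])[CH2:5][S:9][C:7]#[N:4]>>CCO[C:1]([CH2:3][N:4]=[C:7]=[S:9])=[CH2:5]`

As drawn, from left to right, either reaction is a [3,3]-sigmatropic rearrangement of an allylic cyanate or thiocyanate to an isocyanate or isothiocyanate.

The single change between the two structures: the formyl member carries a formyl group on C1, and the ethoxy member carries an ethoxy group there, bound through its oxygen. Each reactant is an allyl thiocyanate: C1 is the middle carbon of the allyl unit, double-bonded to the methylene C3 and single-bonded to the methylene C5; C5 holds S9, and S9 holds the cyano carbon C7, triple-bonded to N4. In both reactions N4-C3 forms and S9-C5 breaks. C1-C3 drops to a single bond and N4-C7 to a double bond, while C1-C5 and C7-S9 each rise to a double bond. The changed group stands on an atom that neither gains nor loses a neighbour, next to C3, which gains a bond, and next to C5, which loses one. Each product is an allyl isothiocyanate with C5 as the terminal methylene and the formyl or ethoxy group still on C1.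

No structure is optimised anew for the other kind of energy: geometries and harmonic frequencies are those of B3LYP-D3(BJ)/def2-SVP; the zero of both barriers is the reactant at its lowest located minimum; every barrier below is computed at B3LYP-D3(BJ)/def2-SVP in the gas phase; at 1.0 kcal/mol or less a gap counts as too close to call; a free energy here means 298.15 K and an ideal gas at 1 atm for every molecule.

The formyl member comes to a barrier of 20.1 kcal/mol in electronic energy, the ethoxy member to one of 22.6 kcal/mol; the formyl member's is the lower by 2.5 kcal/mol.

The formyl member's barrier stands at 20.7 kcal/mol and the ethoxy member's at 23.5 kcal/mol in free energy: the two lie 2.8 kcal/mol apart, and the formyl member has the lower barrier.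

From electronic energy to free energy the formyl member's barrier moves by +0.6 kcal/mol and the ethoxy member's by +0.9 kcal/mol; the ethoxy member's barrier less the formyl member's makes a gap of +2.5 kcal/mol before the change and of +2.8 kcal/mol after, a move of 0.3 kcal/mol.

Across 206 counted pairs of 148 reactions in this class, a gap moves by 0.4 kcal/mol in the median where a barrier moves by 0.6 kcal/mol (sizes alone), and by 1.1 kcal/mol or less in eight pairs of ten; counted over the 141 pairs whose gap is called in electronic energy: the same order in free energy in 125, the other order in none, too close to call in 16; the count holds this pair too.

As for a further pair of this class, the gap in free energy is estimated as the gap in electronic energy, plus or minus 1.1 kcal/mol in eight cases of ten; against a gap's 0.4 kcal/mol, a barrier's own median move is 0.6 kcal/mol: more, but not twice as much; these numbers are on the change of the kind of energy alone, not on how true the harmonic treatment is.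

Here the gap moves by 0.3 kcal/mol and so lies within the 1.1 kcal/mol that eight of ten keep; the pair's order holds: the formyl member has the lower barrier in electronic energy and in free energy.

How often such an estimate holds was counted on some computed cases of the class; for further cases it may hold less often.

Outside that comparison, on the same geometries, the more reliable ωB97M-V/def2-TZVP gives electronic barriers of 27.9 kcal/mol for the formyl member and 31.6 kcal/mol for the ethoxy member.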